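Study notes. Bonds to make and break, read off the labels of the drawn step: `c1ccc([C:3]([CH:6]=[C:8]=[O:1])=[O:7])cc1.CCO[C:5]#[CH:10]>>CCO[c:5]1[o:7][c:3](-c2ccccc2)[cH:6][c:8](=[O:1])[cH:10]1`. As drawn, from left to right, this step is a [4+2] cycloaddition of an alpha-oxoketene with an alkyne to a 4H-pyran-4-one.

Left side, molecule one: `c1ccc([C:3]([CH:6]=[C:8]=[O:1])=[O:7])cc1`, benzoylketene. Its ketene unit runs C6, C8, O1, its ketone carbonyl is C3 and O7, and the bond C3-C6 links the two units. The phenyl ring is on C3 and a hydrogen is on C6.

Molecule two: `CCO[C:5]#[CH:10]`, ethoxyacetylene, a terminal alkyne with the triple bond C5-C10. C5 carries the ethoxy group and C10 carries a hydrogen.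

Right side, one molecule: `CCO[c:5]1[o:7][c:3](-c2ccccc2)[cH:6][c:8](=[O:1])[cH:10]1`, with a six-membered ring that contains one oxygen atom.

Two bonds form: O7-C5 and C8-C10. Each of them joins an atom of the ketene partner to an atom of the alkyne, with the ethoxy carbon C5 taking O7 and the hydrogen-bearing C10 taking C8. As for bonds that break, none does: what goes on the product side is multiple-bond character. O7-C3 drops to a single bond, and C6-C8 drops to a single bond. C5-C10 is drawn as a double bond on the right, down from triple. C3-C6 rises to a double bond. The ketone oxygen O7 of the left side is the ring oxygen on the right. C8 turns from a ketene carbon into the ring's ketone carbon, with O1 as its oxygen.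

Throughout this class two molecules become one; a single level serves throughout, B3LYP-D3(BJ)/def2-SVP in the gas phase, for geometries and harmonic frequencies too; both reaction energies are taken between the separate, relaxed molecules of the two sides, the reactant side's energy being taken off the product side's. This step's reaction energy is -74.1 kcal/mol in electronic energy and -68.8 kcal/mol with zero-point energy: a correction of +5.3 kcal/mol. Zero-point energy is what vibrations hold even at absolute zero; where two molecules join, part of their translation and rotation turns into new vibrations, which add to the product side's zero-point energy. Across all classes, over 22,029 computed steps in which two molecules become one (none larger than 28 non-hydrogen atoms), +4.5 kcal/mol is the median correction, and from +3.4 kcal/mol to +5.6 kcal/mol lie four in five; for a step whose class is not counted, that gives: electronic reaction energy plus 4.5 kcal/mol, margin 1.1 kcal/mol. That count is mostly of cycloadditions, though, and a whole class of any kind can lie outside its margin. Counting this class alone, 277 steps give a median correction of +5.6 kcal/mol, four in five between +5.1 kcal/mol and +6.2 kcal/mol; this step lies inside that range. Knowing the class sharpens the estimate: add 5.6 kcal/mol to the electronic reaction energy of a further step to reach the one with zero-point energy, margin 0.6 kcal/mol (how far that range reaches from its median); it is the correction's spread that the margin measures: how accurate the reaction energy is at this level is another matter. For this step the count of molecules alone leads to -69.6 kcal/mol, the calculation to -68.8 kcal/mol: a gap of 0.8 kcal/mol, inside the count's margin of 1.1 kcal/mol. With the class's median instead, -74.1 kcal/mol plus 5.6 kcal/mol makes -68.5 kcal/mol, 0.3 kcal/mol away from the computed -68.8 kcal/mol, inside the class's margin of 0.6 kcal/mol; the nearer estimate is the class's.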